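`C[N:3]=[N+:6]=[N-:1].C[C:9](C1CC1)=[CH2:7]>>C[N:3]1[N:6]=[N:1][C@:9](C)(C2CC2)[CH2:7]1`

`C[N:3]=[N+:6]=[N-:1].C[C:9](C=O)=[CH2:7]>>C[N:3]1[N:6]=[N:1][C@:9](C)(C=O)[CH2:7]1`

Taken from left to right as drawn, each of the two reactions is a 1,3-dipolar cycloaddition of an azide to an alkene.

Constant across both: the left-hand side is the azide, a chain N3, N6, N1 with a methyl group on N3, plus an alkene whose double bond joins the methylene end C7 to C9, with a methyl group on C9. The right-hand side is one molecule, built around a five-membered ring of N3, N6, N1, C9 and C7. New on the right, in both: N3-C7 and N1-C9, two single bonds that close that ring. Nothing is lost outright. N3-N6 drops to a single bond, C7-C9 drops to a single bond, and the formal charges of the azide, plus on N6 and minus on N1, are gone. Now the one change. The cyclopropyl member carries a cyclopropyl group on C9, bonded through one carbon of its three-membered ring. The formyl member carries a formyl group on C9, bonded through its carbon, with the oxygen one atom out. In each member that group stands directly on C9, an atom whose bonds change, in the alkene on the left and in the new ring on the right.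

Lower means more negative or less positive, and a lower member is named only where the two differ by more than 1.0 kcal/mol; both reaction energies are defined alike: the difference between the separate, relaxed molecules of the two sides, with the left-hand side subtracted; the four reaction energies are electronic energies, computed at B3LYP-D3(BJ)/def2-SVP; reactants and products keep their gas-phase structures, and the solvent model is applied to these in a single-point calculation.

In the gas phase the cyclopropyl member shows a reaction energy of -30.2 kcal/mol, the formyl member one of -24.6 kcal/mol; the difference comes to 5.6 kcal/mol, and the lower value belongs to the cyclopropyl member.

For the reaction energy in a conductor-like polarizable continuum model of toluene the calculation returns -30.5 kcal/mol for the cyclopropyl member and -24.8 kcal/mol for the formyl member, so that the cyclopropyl member lies 5.7 kcal/mol lower.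

On paper, the formyl member's reaction forwards and the cyclopropyl member's backwards add up to an exchange, whose energy is the formyl member's reaction energy less the cyclopropyl member's.

On going from the gas phase to the conductor-like model of toluene the reaction energy of the cyclopropyl member shifts by -0.3 kcal/mol, the one of the formyl member by -0.2 kcal/mol; the difference between the two changes by 0.1 kcal/mol, from +5.6 kcal/mol to +5.7 kcal/mol.

The count for this class covers 837 pairs built from 758 reactions: by size, reaction energies shift by 0.5 kcal/mol in the median and differences change by 0.3 kcal/mol; eight in ten differences change by no more than 0.7 kcal/mol; 574 pairs can be ranked in the gas phase, and in the conductor-like model of toluene the ranking is unchanged in 541, reversed in none and lost, as too close, in 33; the pairs counted for the class include this pair.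

On a further pair from this class, the difference in the gas phase serves as the estimate in the conductor-like model of toluene, to within 0.7 kcal/mol eight times out of ten; the lower member stays the lower in 541 of 574 pairs that can be ranked; single reaction energies are shifted more, but less than twice as much: 0.5 kcal/mol against 0.3 kcal/mol in the median; what is measured is the change of medium, not the error of the continuum model.

Held against that rule, this pair's difference changes by 0.1 kcal/mol, within the rule's 0.7 kcal/mol; the cyclopropyl member stays the lower member, in the gas phase and in the conductor-like model of toluene.

How often such an estimate holds was counted on some computed cases of the class; for further cases it may hold less often.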